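`Clc1cccc([C:6]2=[CH:3][C@@H:8]3O[C@H:1]2[CH:4]=[CH:5]3)c1`

Take the bonds that must be made and broken, C8-C3, C1-C6, C8-C5, C4-C1, C6-C3 and C5-C4, in `Clc1cccc([C:6]2=[CH:3][C@@H:8]3O[C@H:1]2[CH:4]=[CH:5]3)c1>>Clc1cccc([C:6]#[CH:3])c1.o1[cH:8][cH:5][cH:4][cH:1]1`: what happens to each of them? Start on the left, where you have a single molecule. Walk around its six-membered carbon ring and you go from C1 to C6, to C3, to C8, to C5, to C4 and back to C1. That ring holds two double bonds, C6-C3 and C5-C4, and one oxygen bridges C1 and C8. On the right you have two molecules, an alkyne and furan. The step drawn here, read from left to right, is a retro-Diels-Alder loss of an alkyne from a 7-oxanorbornadiene to a furan.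

So what has to go? C8-C3 breaks and C1-C6 breaks, and those are the two bonds lost. And what is made? Every other change sits on a bond that is already drawn on the left. C8-C5 rises to a double bond, C4-C1 rises to a double bond, C5-C4 drops to a single bond, and C6-C3 rises to a triple bond.

Where does each atom end up? C8, C5, C4 and C1 stay joined in a chain, and the oxygen closes that chain into the five-membered ring of furan. C6 and C3 leave as the alkyne.

Now, what does this step bear at its reacting atoms? C6 carries a chlorophenyl group, with the chlorine meta to the ring carbon bonded to C6. C3 carries one hydrogen. C1 stands next to C6, and C8 stands next to C3; each of these two carries one hydrogen and the bridging oxygen. C4 and C5 carry one hydrogen each. The chlorophenyl group is the one substituent on these six carbons, so the two breaking bonds differ as drawn: C1-C6 ends at the carbon with that group, and C8-C3 ends at the carbon with a hydrogen. Furan emerges with a hydrogen on each of its four carbons, and the alkyne has the chlorophenyl group on C6 and its hydrogen on C3.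

How far a bond has come means the share that it has made of its change in Wiberg bond order between the path's two ends; energies are electronic, at B3LYP-D3(BJ)/def2-SVP, in the gas phase, counted from the minimum at the reactant end of the path. This step's barrier is 35.2 kcal/mol and its reaction energy +6.1 kcal/mol. At the saddle point C8-C3 measures 1.94 Å (bond order 0.51) and C1-C6 measures 2.38 Å (bond order 0.28). There the two breaking bonds have come 59% of their way on the mean; in its class, 90 steps computed alike, the median is 60% and eight of ten lie between 59% and 62%: this step lies at the lower edge of that span. Up to a reaction energy of +11.2 kcal/mol, their median, these steps make up the less uphill half, with saddle points at a median of 60%; the other half at 61%: in this class the two halves do not part clearly; this step is of the less uphill half. Three classes, computed alike and ordered by their median reaction energies, each with that median and, behind it, the median of how far the bonds have come at its saddle points: an intramolecular Diels-Alder reaction, 166 steps: -36.3 kcal/mol, 35%; a Wolff rearrangement, 90 steps: -23.2 kcal/mol, 40%; this step's class, 90 steps: +11.2 kcal/mol, 60%. At the more reliable ωB97M-V/def2-TZVP the median reaction energy for the Wolff rearrangement would be about -33 kcal/mol in place of -23.2 kcal/mol.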